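Two bonds are made or broken in `C[N+:4](C)([O-:1])[CH2:3][C:8]#[C:7]c1ccccc1Cl>>C[N:4](C)[O:1][C:7](c1ccccc1Cl)=[C:8]=[CH2:3]`: C7-O1 forms and C3-N4 breaks.

As drawn, from left to right, this step is a [2,3] shift of propargylamine N-oxides to O-allenyl hydroxylamines.

What is the reactant? Its nitrogen N4 bears two methyl groups, the methylene carbon C3 and the oxygen O1. N4 carries a positive formal charge and O1 a negative one.

What lies beyond C3? C3 is bonded to C8, and C8 and C7 are the two ends of a carbon-carbon triple bond. C7 bears a phenyl ring with a chlorine on the ring carbon next to the one attached to C7.

How do the two atoms of the new bond stand to each other in the reactant? O1 and C7 are the ends of a five-atom chain that runs through N4, C3 and C8.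

What is new in the product? O1 now links N4 to C7, and N4 is neutral, bearing the two methyl groups and O1. The formal charges are gone. C7-C8 is a double bond in the product, and C8-C3 rises to a double bond, which gives an allene with C8 at its centre and a methylene end at C3.

The class here is one where one molecule passes through the saddle point; the barriers stand above the reactant at its lowest located minimum, and B3LYP-D3(BJ)/def2-SVP supplied energies, geometries and harmonic frequencies, for an ideal gas at 298.15 K and 1 atm.

The Gibbs free energy of activation is the electronic barrier plus the changes in zero-point energy and thermal enthalpy, plus the entropy term, which is minus the temperature times the change in entropy.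

This step shows 15.0 kcal/mol as electronic barrier and 13.2 kcal/mol in free energy, hence a correction of -1.8 kcal/mol.

With 36 of the class's steps counted the median correction is -1.8 kcal/mol; four in five range from -2.1 kcal/mol to -0.8 kcal/mol; the step told here lies inside that range.

Expect a further step's barrier in free energy to be its electronic barrier less 1.8 kcal/mol, with a margin of 1.0 kcal/mol, as in at least four of five counted steps of the class.

Checked on this step itself: 13.2 kcal/mol from the rule, 13.2 kcal/mol from the calculation, a distance of 0.0 kcal/mol, inside the margin. On the same geometries the more reliable ωB97M-V/def2-TZVP gives this step an electronic barrier of 24.9 kcal/mol.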